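Look first at what sits on the reacting atoms. Here is the nitrogen chain, `C/[N:5]=[N+:1](\C)[N-:4]C(=O)C(F)F`: you have three nitrogens in a row. N5, at one end, carries a methyl group and a double bond to N1. N1, in the middle, carries another methyl group and the formal positive charge. N4, at the other end, carries the formal negative charge and a difluoroacetyl group, so a carbonyl carbon stands right next to it. Now the partner, `Cl[C:9]#[CH:2]`: a triple bond joins C9, which carries chlorine, to C2, which carries hydrogen.

What can these two do? Each end of the chain can bond to either carbon of the triple bond, and that gives you a fork. Path 1 is drawn as `C/[N:5]=[N+:1](\C)[N-:4]C(=O)C(F)F.Cl[C:9]#[CH:2]>>C[N:5]1[N:1](C)[N:4](C(=O)C(F)F)[C:9](Cl)=[CH:2]1`. Here N5-C2 forms and N4-C9 forms. Path 2 is drawn as `C/[N:5]=[N+:1](\C)[N-:4]C(=O)C(F)F.Cl[C:9]#[CH:2]>>C[N:5]1[N:1](C)[N:4](C(=O)C(F)F)[CH:2]=[C:9]1Cl`. Here N5-C9 forms and N4-C2 forms. Both products hold a ring of five atoms. The chlorine stands on the carbon bonded to N4 in path 1 and on the carbon bonded to N5 in path 2. The difluoroacetyl group stays on N4 throughout, and N1 stays between N4 and N5.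

What did the forecaster make of the drawing, with no numbers in hand? The forecaster reasoned that the lone pair of N4 would be delocalised into the carbonyl, and that N5 would be the stronger nucleophile. It argued that chlorine would polarise the triple bond, so that C2 would carry the larger coefficient in the empty orbital. The forecaster thought that path 1 would pair the better nitrogen with the better carbon. It reasoned that path 2 would force N5 onto C9, where the chlorine lone pairs would repel the incoming nitrogen. It thought that path 2 would ask the weakly nucleophilic N4 to carry the leading bond to C2. The forecaster expected that path 1 would have the lower barrier, and it guessed a figure for the gap.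

Before the energies, one convention: barriers are counted from the separated molecules; unless something else is named they are given in electronic energy, in the gas phase, at ωB97M-V/def2-TZVP//B3LYP-D3(BJ)/def2-SVP. The blind forecast that path 1 would have the lower barrier does not hold: the barrier in electronic energy above the separated molecules at ωB97M-V/def2-TZVP//B3LYP-D3(BJ)/def2-SVP in the gas phase on path 2, 12.1 kcal/mol, is lower than that on path 1, 13.6 kcal/mol. As to the size of the gap, the blind forecast of 2.0 kcal/mol for the gap by which path 1 would lie below the other, both barriers taken in electronic energy above the separated molecules at ωB97M-V/def2-TZVP//B3LYP-D3(BJ)/def2-SVP in the gas phase, came out 3.5 kcal/mol too large.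

Now, what do the two transition states look like? In both paths the reacting atoms form a ring of five atoms at the transition state. Which contacts do you measure on path 1? You measure N5 to C2 and N4 to C9: N5-C2 at the transition state of path 1, 2.11 Å, is shorter than N4-C9, 2.26 Å. On path 2 the partners are swapped, and you measure N5 to C9 and N4 to C2: N5-C9 at the transition state of path 2, 2.17 Å, and N4-C2, 2.18 Å, are about the same.

Now put the two barriers on one scale: path 2 is favoured over path 1, of the paths computed, and the barrier in electronic energy above the separated molecules at ωB97M-V/def2-TZVP//B3LYP-D3(BJ)/def2-SVP in the gas phase of path 1 lies 1.5 kcal/mol above that of path 2.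

What sets the two transition states apart? To answer that in terms of bond change, you need one definition: bond orders are Wiberg bond orders in the IAO basis, at B3LYP-D3(BJ)/def2-SVP. Take path 2 on its own, and at the transition state of path 2, N4-C2 and N5-C9 are about equally far along. Next, the synchronicity of each path: the synchronicity at the transition state of path 2, 1.00, is larger than that at the transition state of path 1, 0.90. And how far have the forming bonds come? Here the mean share of their change in bond order that the two forming bonds have made at the transition state of path 2, 29%, and that at the transition state of path 1, 28%, are about the same. The transition state is early in both paths.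

What about the two products? The reaction energy in electronic energy between the separate, relaxed molecules of the two sides at ωB97M-V/def2-TZVP//B3LYP-D3(BJ)/def2-SVP in the gas phase on path 1, -63.7 kcal/mol, is higher than that on path 2, -66.4 kcal/mol. And the second set of barriers? The barrier in electronic energy above the separated molecules at B3LYP-D3(BJ)/def2-SVP in the gas phase on path 1, 7.7 kcal/mol, is higher than that on path 2, 5.6 kcal/mol.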